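As drawn, the reactant `[H]/N=C1\[O:2][C@H:8]2CC[C@@H:5]12` is a bicycle of two fused four-membered rings. One ring holds O2 and the carbon that bears the exocyclic imine group; the other is all carbon. The two rings share the edge C8-C5. C8 carries H8 and is bonded to O2, while C5 is bonded to the imine carbon and has one hydrogen of its own. In the product `[H]/N=C1\[O+:2]=[C-:8]CC[CH2:5]1` the shared edge is gone, so a single six-membered ring remains. The bond C8-C5 breaks, C8-H8 breaks and C5-H8 forms. The hydrogen thus moves between two neighbouring carbons. C8 is left with only two neighbours, O2 and a methylene group, and is drawn with a negative formal charge next to a positive one on O2.

What would one expect from these structures alone? The forecaster reasoned that opening both small rings should ease the cleavage of the shared edge. It reasoned also that a product with a two-coordinate carbon should lie high in energy, and it expected the barrier to be set by the balance of these two effects. The forecaster pictured a single transition state reached in two stages. The carbon-carbon bond would lengthen and polarise, and only then would the hydrogen start to move. Within the transfer, the forecaster thought that the old bond to hydrogen should loosen ahead of the new one, because the hydrogen would be pushed from C8. The forecaster argued that an energy-rich product should make the transition state late.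

Two conventions are needed for following the path: the level is B3LYP-D3(BJ)/def2-SVP in the gas phase and the energies are given in electronic energy, unless something else is named; a barrier is counted from the minimum at the reactant end of the path, and by bond order is meant the Wiberg bond order in the IAO basis.

The place to look on the reactant side is the triangle of C8, C5 and H8, where all three lengths are in play. In the calculation, 25% into the stretch of the path in which the bonds change, the electronic energy at B3LYP-D3(BJ)/def2-SVP in the gas phase stands at 57.8 kcal/mol above the minimum at the reactant end of the path; C5-H8 is 1.87 Å long (bond order 0.07), C8-H8 is 1.12 Å long (0.86), C8-C5 is 2.05 Å long (0.76). The top of the path is the next thing to locate, and the transition state comes at 48% of the stretch of the path in which the bonds change. On its position: the blind forecast that the transition state would be late does not hold: judged by how far the bond changes have come, the transition state is central.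

How high does that point lie? The path's own summit corresponds to a 68.8 kcal/mol barrier in electronic energy above the minimum at the reactant end of the path at B3LYP-D3(BJ)/def2-SVP in the gas phase. A single-point energy on the same geometries yields a 71.4 kcal/mol barrier in electronic energy above the minimum at the reactant end of the path at ωB97M-V/def2-TZVP//B3LYP-D3(BJ)/def2-SVP in the gas phase. As to the height, the blind forecast of 38.0 kcal/mol for the barrier in electronic energy above the minimum at the reactant end of the path at B3LYP-D3(BJ)/def2-SVP in the gas phase was 30.8 kcal/mol too low.

Beyond the summit the question is where H8 now stands between its two carbons, and what remains of the shared edge. On the product side, 74% into the stretch of the path in which the bonds change, the electronic energy at B3LYP-D3(BJ)/def2-SVP in the gas phase stands at 61.3 kcal/mol above the minimum at the reactant end of the path; C5-H8 is 1.14 Å long (bond order 0.78), C8-H8 is 1.71 Å long (0.14), C8-C5 is 2.20 Å long (0.17).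

There remains the manner in which the three changes are spread over the path. For the hydrogen's new bond, C5-H8 is half changed at 52% of the stretch of the path in which the bonds change; for its old bond, C8-H8 is half changed at 51% of that stretch. For the ring edge, C8-C5 is half changed at 49% of that stretch. The blind forecast that the path would run in two stages does not hold: the path runs in one stage. Regarding the sequence of the two bonds to hydrogen, the forecast that C8-H8 would change before C5-H8 along the path stays open: the calculation does not settle it.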